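Let us begin at the board with `Clc1cccc(/[CH:2]=[CH:1]/[O:6][CH2:5][CH:8]=[CH2:9])c1`. C2 carries the chlorophenyl ring and a double bond to C1. C1 carries O6, and O6 carries the allyl group through its methylene carbon C5. C8 and C9 complete that allyl group, and C9 is a bare methylene end. The chlorine stands on the ring and on none of the reacting atoms.

We write the whole change across the board as `Clc1cccc(/[CH:2]=[CH:1]/[O:6][CH2:5][CH:8]=[CH2:9])c1>>Clc1cccc([C@H:2]([CH2:9][CH:8]=[CH2:5])[CH:1]=[O:6])c1`. C2-C9 forms and O6-C5 breaks. C1-O6 rises to a double bond and C5-C8 rises to a double bond, while C2-C1 drops to a single bond and C8-C9 drops to a single bond. C1 ends up as an aldehyde carbon, and C2 becomes a new stereocentre bearing the chlorophenyl ring.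

Here is our fork. Both paths change the same bonds and lead to the same product, and in both the reacting atoms form a ring of six atoms at the transition state. They differ by name and shape: one is the boat, the other the chair.

From the structures alone, what should separate the two? The forecaster reasoned that the boat would place C1 and C8 directly above one another. It reasoned that this would add a repulsion between filled orbitals that the chair would avoid. The forecaster argued that the aryl group on C2 could point away from the allyl arm in the chair. It thought that the same group would be pushed toward that arm in the boat. The forecaster thought that the bare allyl fragment would offer nothing that could help the boat. The forecaster expected that the chair path would have the lower barrier and that a definite gap would separate the two barriers.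

Now the energies: unless something else is named, an energy here is an electronic energy at ωB97M-V/def2-TZVP on geometries from B3LYP-D3(BJ)/def2-SVP in the gas phase, and a barrier is counted from the reactant at its lowest located minimum. The blind forecast that the chair path would have the lower barrier holds: the barrier in electronic energy above the reactant at its lowest located minimum at ωB97M-V/def2-TZVP//B3LYP-D3(BJ)/def2-SVP in the gas phase on the chair path, 31.5 kcal/mol, is lower than that on the boat path, 35.7 kcal/mol. On the separation between the two barriers, the blind forecast of 5.0 kcal/mol for the gap by which the chair path would lie below the other, both barriers taken in electronic energy above the reactant at its lowest located minimum at ωB97M-V/def2-TZVP//B3LYP-D3(BJ)/def2-SVP in the gas phase, came out 0.8 kcal/mol too large, which counts as a hit. Written as one difference, the barrier in electronic energy above the reactant at its lowest located minimum at ωB97M-V/def2-TZVP//B3LYP-D3(BJ)/def2-SVP in the gas phase of the chair path lies 4.2 kcal/mol below that of the boat path. Of the two routes on our board, the chair path is favoured over the boat path, of the paths computed.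

Let us walk to each saddle point in turn, the boat and then the chair. By bond order is meant the Wiberg bond order in the IAO basis, at B3LYP-D3(BJ)/def2-SVP. The boat saddle point shows 2.46 Å for C2-C9 and 2.02 Å for O6-C5 at the boat transition state, and the two forming and breaking bonds have made 44% of their change in bond order on average. The same structure has a synchronicity of 0.58 at the boat transition state. Reading its two bonds against each other, at the boat transition state, C2-C9 is less advanced than O6-C5.

Over on the chair side we find 2.38 Å for C2-C9 and 1.96 Å for O6-C5 at the chair transition state, and the two forming and breaking bonds have made 43% of their change in bond order on average. This structure has a synchronicity of 0.66 at the chair transition state. At the chair transition state, O6-C5 is further along than C2-C9.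

Now we lay the two structures next to each other, one question at a time. For the forming bond, C2-C9 at the boat transition state, 2.46 Å, is longer than that bond at the chair transition state, 2.38 Å. For the breaking bond, O6-C5 at the chair transition state, 1.96 Å, is shorter than that bond at the boat transition state, 2.02 Å. Next comes the progress in bond order: the mean share of their change in bond order that the two forming and breaking bonds have made at the boat transition state, 44%, and that at the chair transition state, 43%, are about the same. Then we take the two bonds as a pair: the synchronicity at the chair transition state, 0.66, is larger than that at the boat transition state, 0.58. And where does each saddle point sit along its path? Here the transition state is central in both paths.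

We still have the two ends of the reaction to compare. The reaction energy in electronic energy between the separate, relaxed molecules of the two sides at ωB97M-V/def2-TZVP//B3LYP-D3(BJ)/def2-SVP in the gas phase on the boat path, -16.3 kcal/mol, and that on the chair path, -16.0 kcal/mol, are about the same. The level used for the geometries gives us a second look at the barriers: the barrier in electronic energy above the reactant at its lowest located minimum at B3LYP-D3(BJ)/def2-SVP in the gas phase on the boat path, 29.5 kcal/mol, is higher than that on the chair path, 26.1 kcal/mol.

Does the C2-C9 distance at the transition state go along with the barrier in this pair?

In this pair the lower barrier in electronic energy above the reactant at its lowest located minimum at ωB97M-V/def2-TZVP//B3LYP-D3(BJ)/def2-SVP in the gas phase goes with the shorter C2-C9 distance at the transition state.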